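`C/[CH:2]=[CH:7]\C[N:6]=[C:4]=N`

A methyl group on C2, a methylene link running from C7 to N6, and on C4 a terminal nitrogen carrying one hydrogen: that is what stands around the reacting atoms in `C/[CH:2]=[CH:7]\C[N:6]=[C:4]=N>>[H]/N=[C:4]1\[N:6]2C[CH:7]2[CH:2]1C`. In this step a carbon-carbon bond forms, a carbon-nitrogen bond forms, a carbon-carbon double bond becomes a single bond and a carbon-nitrogen double bond becomes a single bond; the steps of its class, steps that start from one molecule, taken from a public data set and computed anew, all share this pattern of bonds between the same elements. Of a structure only the changing bonds, and which of them have an atom in common, decide on membership; 9 non-hydrogen atoms is the largest member's size. The reactant is an open chain with two unsaturated units, a carbon-carbon double bond between C2 and C7 and a carbodiimide with C4 as its central carbon and N6 as its inner nitrogen. The methylene is the one atom between the two units. C2-C4 forms as a new bond, joining the alkene carbon with the methyl group to the central carbon. C7-N6 forms as a new bond, joining the other alkene carbon to the inner nitrogen. C7-C2 drops to a single bond, and N6-C4 drops to a single bond. At the saddle point the reacting atoms form a ring of four atoms. The product is a bicycle: a four-membered ring of C2, C4, N6 and C7 shares the C7-N6 edge with a three-membered ring closed by the methylene. N6 now bears three ring bonds, C7 and C2 one hydrogen each, and C4 a double bond out of the ring to the terminal nitrogen. Gas phase, electronic energies, barriers from the minimum at the reactant end of the path; the geometries come from B3LYP-D3(BJ)/def2-SVP. At B3LYP-D3(BJ)/def2-SVP this step's barrier is 56.5 kcal/mol, at ωB97M-V/def2-TZVP 56.9 kcal/mol: a move by +0.4 kcal/mol. The 91 steps of its class computed alike show -2.8 kcal/mol in the median for that change, eight of ten between -6.6 kcal/mol and +1.3 kcal/mol: this step lies inside that span. Here the allowance outweighs the class's median move, -2.8 kcal/mol; for a next step of this class computed alike, add the class's median to its barrier at B3LYP-D3(BJ)/def2-SVP and allow 4.1 kcal/mol either way for the barrier at ωB97M-V/def2-TZVP: in the class itself that held for eight of ten or more of the steps. If nothing is added, this step's barrier at B3LYP-D3(BJ)/def2-SVP is 0.4 kcal/mol off the one at ωB97M-V/def2-TZVP; with the median added the sum reads 53.7 kcal/mol and misses by 3.2 kcal/mol: within the allowance; here the barrier at B3LYP-D3(BJ)/def2-SVP taken as it is lies nearer than the sum. The 91 steps counted include this step.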